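`C[C@@:5](c1ccccc1F)([CH2:3][CH:6]=[CH2:4])[CH:1]=[CH2:9]`

Notes on this step, for later. Substituents first. C5 is quaternary: it carries a methyl group, a fluorophenyl ring, the vinyl unit made of C1 and C9, and the allyl unit made of C3, C6 and C4. C3 is the methylene attached to C5. C4 and C9 are bare methylene ends, and C6 and C1 each carry one hydrogen.

As drawn: `C[C@@:5](c1ccccc1F)([CH2:3][CH:6]=[CH2:4])[CH:1]=[CH2:9]>>C/[C:5](c1ccccc1F)=[CH:1]\[CH2:9][CH2:4][CH:6]=[CH2:3]`.

As drawn, from left to right, this step is a Cope rearrangement.

C4-C9 forms and C3-C5 breaks. C6-C3 rises to a double bond, C5-C1 rises to a double bond, and C4-C6 and C1-C9 each drop to a single bond.

From the structures one would expect a single concerted passage through one transition state with no intermediate. The forecaster reasoned that turning quaternary C5 into a planar trigonal centre would put the barrier somewhat below that of a plain hexadiene. The forecaster argued that the aryl group on C5 would stabilise radical character there as C3-C5 loosened, so C3-C5 cleavage should run ahead of C4-C9 formation. The forecaster expected the step to be exothermic since the product would hold a trisubstituted alkene conjugated with the ring. That should favour an early transition state.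

Now along the path, from the reactant end. Energies are given in electronic energy at B3LYP-D3(BJ)/def2-SVP in the gas phase and a barrier is counted from the minimum at the reactant end of the path, unless something else is named. Bond orders are Wiberg bond orders in the IAO basis.

The two bonds to watch on the climb are C4-C9 and C3-C5. 23% into the stretch of the path in which the bonds change, the electronic energy at B3LYP-D3(BJ)/def2-SVP in the gas phase stands at 19.0 kcal/mol above the minimum at the reactant end of the path; C4-C9 is 2.47 Å long (bond order 0.12), C3-C5 is 1.87 Å long (0.74).

Where does the transition state lie? The transition state lies at 50% of the stretch of the path in which the bonds change. On its place: the blind forecast that the transition state would be early does not hold: early or late is judged here by the bond orders: on average the two forming and breaking bonds have come 47% of their way at the transition state (early under 40%, late over 60%), which makes it central; the place on the way, in per cent of the stretch, is a second measure. At that transition state the reacting atoms form a ring of six atoms, in a chair.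

How high is the pass? The calculation gives a barrier that comes to 34.6 kcal/mol above the minimum at the reactant end of the path, in electronic energy at ωB97M-V/def2-TZVP//B3LYP-D3(BJ)/def2-SVP in the gas phase. The path's own profile has a barrier that comes to 26.5 kcal/mol above the minimum at the reactant end of the path, in electronic energy at B3LYP-D3(BJ)/def2-SVP in the gas phase. The blind forecast of 28.0 kcal/mol for the barrier in electronic energy above the minimum at the reactant end of the path at B3LYP-D3(BJ)/def2-SVP in the gas phase turned out 1.5 kcal/mol too high, which counts as a hit.

Do C3-C5 and C4-C9 change together or one after the other? C3-C5 reaches half of its change at 46% of the stretch of the path in which the bonds change; C4-C9 reaches half of its change at 57% of that stretch. The blind forecast that C3-C5 would change before C4-C9 along the path has the numbers leaning in its favour: they put C3-C5 ahead, though not by enough on every measure for a firm call.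

As for the profile as a whole, the forecast that the path would run in one stage holds: the path has a single stage.

Back to C4-C9 and C3-C5 on the far side of the transition state. 98% into the stretch of the path in which the bonds change, the electronic energy at B3LYP-D3(BJ)/def2-SVP in the gas phase stands at 5.1 kcal/mol above the minimum at the reactant end of the path; C4-C9 is 1.65 Å long (bond order 0.91), C3-C5 is 2.56 Å long (0.05).

The path goes on beyond the point at 98% of that stretch: the energy there is still 12.4 kcal/mol above the minimum at the product end of the path. The step has a reaction energy of -7.3 kcal/mol between the minima at the two ends of the path, in electronic energy at B3LYP-D3(BJ)/def2-SVP in the gas phase.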